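Which bonds have to be made and broken between the labelled atoms of `CC(=O)[C:6]#[N+:5][O-:3].C/[N:4]=[CH:1]/CCC#N>>CC(=O)[C:6]1=[N:5][O:3][C@H:1](CCC#N)[N:4]1C`?

The step drawn here, read from left to right, is a 1,3-dipolar cycloaddition of a nitrile oxide to an imine.

Two bonds form: C6-N4 and O3-C1. No bond is broken outright. In the same step C6-N5, drawn as a triple bond, drops to a double bond, and N4-C1, drawn as a double bond, drops to a single bond.

What does the nitrile oxide bring to these changes? Its reacting atoms are C6, N5 and O3. C6 is joined to N5 by the triple bond, and N5 is joined to O3 by a single bond. N5 carries a formal positive charge and O3 a formal negative charge. C6 bears an acetyl group, attached through its carbonyl carbon.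

What does the imine bring? Its reacting atoms are N4 and C1, joined by the double bond. N4 bears a methyl group. C1 bears one hydrogen and a chain of two methylene groups that ends in a cyano group.

Which atom meets which? C6, the carbon end of the nitrile oxide, meets N4, the nitrogen of the imine. O3, the oxygen end, meets C1, the carbon of the imine. At the saddle point the reacting atoms form a ring of five atoms.

What is new in the product? A five-membered ring closes, running from C6 through N5, O3, C1 and N4 back to C6. The formal charges on N5 and O3 are gone. C1 is now a stereocentre, drawn with one configuration, and bears hydrogen, the chain, O3 and N4. C6 carries the acetyl group, and N4 carries the methyl group.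

On geometries from B3LYP-D3(BJ)/def2-SVP throughout: electronic energies in the gas phase, with barriers from the separated molecules.

+4.8 kcal/mol: by so much this step's barrier moves from B3LYP-D3(BJ)/def2-SVP, 4.4 kcal/mol, to ωB97M-V/def2-TZVP, 9.2 kcal/mol.

In its class, 57 steps computed alike, the same change comes to +4.3 kcal/mol in the median and to between +3.4 kcal/mol and +5.4 kcal/mol in eight of ten: this step lies inside that span.

What to allow for on a next step of this class computed alike: 1.1 kcal/mol around the barrier at B3LYP-D3(BJ)/def2-SVP with the class's median added, as in eight of ten or more of these steps.

For this step the sum is 8.7 kcal/mol and the barrier at ωB97M-V/def2-TZVP 9.2 kcal/mol: 0.5 kcal/mol apart, within the allowance; taken as it is, the barrier at B3LYP-D3(BJ)/def2-SVP misses that at ωB97M-V/def2-TZVP by 4.8 kcal/mol; this step is one of the 57 steps counted.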